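`[Pd+:6]([c:2]1c(C(NCc2ccc(cc2)C(C)(C)C)=O)n(nc1CCF)C)(<-[P:1](C)(C)c1ccccc1)<-[OH:5][B-:3]([c:4]1sccc1)(O)O`

Next to the metal you find a phosphine on P1, a pyrazole ring on C2 and a borate on O5, and Pd6 carries a positive charge. Here is the step: `[Pd+:6]([c:2]1c(C(NCc2ccc(cc2)C(C)(C)C)=O)n(nc1CCF)C)(<-[P:1](C)(C)c1ccccc1)<-[OH:5][B-:3]([c:4]1sccc1)(O)O>>[Pd:6](<-[OH:5][B:3](O)O)([c:4]1sccc1)([c:2]1c(CCF)nn(C)c1C(=O)NCc1ccc(cc1)C(C)(C)C)<-[P:1](C)(C)c1ccccc1` P1 belongs to dimethylphenylphosphine. The pyrazole ring also carries an amide, a fluoroethyl chain and a methyl group. On the boron side, a thiophene ring sits on B3 through C4, and hydroxyl groups, O5 among them, fill the other sites. The drawing leaves it out, but C4 bridges B3 and Pd6 from the start. What kind of step is this? The drawing shows a transmetalation from a bound boronate. Which bonds change? Pd6-C4 forms and C4-B3 breaks. A neural network potential named OrbMol v2 produced both energies and geometries.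

The forecaster, seeing only the drawing, took the cationic palladium to be loosely facing the thienyl carbon already, with the ring through Pd6, O5, B3 and C4 assembled, and judged that little reorganisation was needed. The electron-rich thienyl group looked to the forecaster like a good migrating group, pushed onward by the tetrahedral borate towards an electrophilic metal. The forecaster counted the ring strain and the turning of the thiophene plane as the main costs, and settled on a modest barrier. At the saddle point the forecaster pictured C4 shared between palladium and boron, with Pd6-C4 already near a finished bond and C4-B3 only moderately stretched. Finally the forecaster weighed the new bond from palladium to carbon, the loss of charge separation in the gas phase and the return of trigonal boron, and committed to a clearly downhill step.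

Now to the calculation. Counting starts at the first minimum, in gas-phase electronic energy. The computation yields an 8.4 kcal/mol barrier. The barrier is that of one starting conformer. The guess for the barrier, 10.0 kcal/mol, ended up 1.6 kcal/mol too high. Counted from the start, the final form is 2.9 kcal/mol lower. On the end minus the start the forecaster said -16.0 kcal/mol, which is 13.1 kcal/mol too low. The same profile holds 11.3 kcal/mol for the reverse step.

Where do the groups stand at the top? At the saddle point C4 stands opposite P1, and O5 opposite C2. Follow C4 on its way to the metal. Pd6-C4 is 2.36 Å in the form it leaves, 2.17 Å in the transition structure and 2.06 Å in the form it reaches. For the forming bond at the saddle point the guess came to 2.20 Å, 0.03 Å too long. Now turn to the bond C4 gives up. In the form it leaves C4-B3 is 1.66 Å, at the saddle point 2.00 Å. On the breaking bond at the saddle point the forecaster named 1.85 Å, which is 0.15 Å too short. What do the remaining bonds on the metal do? At the transition state Pd6-C2 comes to 1.99 Å; it is 1.99 Å in the form it leaves and 1.98 Å in the form it reaches. Pd6-O5 is 2.13 Å in the form it leaves and 2.14 Å in the transition structure. Pd6-P1 stands at 2.26 Å at the saddle point, against 2.22 Å in the form it leaves and 2.32 Å in the form it reaches. And what happens between boron and O5? In the form it leaves B3-O5 is 1.53 Å, at the transition state 1.46 Å, in the form it reaches 1.39 Å.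

A last word on the method. The potential aims to copy ωB97M-V in def2-TZVPD. The picture here covers this one step around Pd6. No further arrangement of the groups round palladium was computed.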